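`COC(=O)[C:1]1=[N:4][C@H:3](C)[CH2:9]1>>COC(=O)[C:1](/[N:4]=[CH:3]/C)=[CH2:9]`

`C[C@@H:3]1[CH2:9][C:1](CC#N)=[N:4]1>>C/[CH:3]=[N:4]/[C:1](CC#N)=[CH2:9]`

The two reactions shown share their class: either one, taken from left to right as drawn, is a four-electron ring opening of a 1-azetine.

Both reactions start from a four-membered ring of the same atoms, C1, N4, C3 and C9, with a methyl group on C3. Both end in an open chain running C9, C1, N4, C3, with that methyl group at the C3 end. The changes are the same in the two members. C9-C3 breaks, and this opens the ring. C9-C1 rises to a double bond, N4-C3 rises to a double bond, and C1-N4 drops to a single bond. The one group that differs sits on C1, an atom whose bonds change, on both sides of each reaction. In the methoxycarbonyl member it is a methyl ester, joined to C1 through its carbonyl carbon. In the cyanomethyl member it is a cyano group on a methylene carbon, joined to C1 through that methylene, so the cyano group stands one carbon away from C1.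

Gas phase and electronic energy are common to the four reaction energies; lower means more negative or less positive, and a lower member is named only where the two differ by more than 1.0 kcal/mol; for both members the reaction energy is taken between the reactant and the product, each at its lowest located minimum, right-hand side less left-hand side; the four numbers rest on the structures optimised at B3LYP-D3(BJ)/def2-SVP.

The reaction energies at B3LYP/def2-SVP are -9.2 kcal/mol (the methoxycarbonyl member) and -7.3 kcal/mol (the cyanomethyl member), so that the methoxycarbonyl member lies 1.9 kcal/mol lower.

The methoxycarbonyl member's reaction energy at B3LYP-D3(BJ)/def2-SVP amounts to -9.6 kcal/mol, the cyanomethyl member's to -7.5 kcal/mol; the difference comes to 2.1 kcal/mol, and the lower value belongs to the methoxycarbonyl member.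

The difference, the cyanomethyl member's reaction energy less the methoxycarbonyl member's, is itself a reaction energy: that of a formal exchange, the cyanomethyl member's reaction run forwards and the methoxycarbonyl member's run backwards.

On going from B3LYP/def2-SVP to B3LYP-D3(BJ)/def2-SVP the reaction energy of the methoxycarbonyl member shifts by -0.4 kcal/mol, the one of the cyanomethyl member by -0.2 kcal/mol: the difference goes from +1.9 kcal/mol to +2.1 kcal/mol, a change of 0.2 kcal/mol.

From 336 reactions of this class 399 pairs were formed and counted: a pair's difference changes by a median of 0.3 kcal/mol, against 1.0 kcal/mol for a reaction energy alone, both as sizes; in eight pairs out of ten the change is 0.7 kcal/mol or less; 312 pairs can be ranked at B3LYP/def2-SVP, and at B3LYP-D3(BJ)/def2-SVP the ranking is unchanged in 297, reversed in 1 and lost, as too close, in 14; this pair is part of that count.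

If a further pair from the class is to be judged, the difference at B3LYP-D3(BJ)/def2-SVP can be put equal to the one at B3LYP/def2-SVP, a rule that is off by 0.7 kcal/mol or less eight times out of ten; the lower member stays the lower in 297 of 312 pairs that can be ranked; for a single reaction energy the median shift is 1.0 kcal/mol, two times the difference's 0.3 kcal/mol or more; whether either level is right in itself, these counts do not say.

For this pair the rule is off by 0.2 kcal/mol, a miss within the 0.7 kcal/mol that covers eight pairs in ten; at B3LYP/def2-SVP as at B3LYP-D3(BJ)/def2-SVP, the lower reaction energy belongs to the methoxycarbonyl member.

How often such an estimate holds was counted on some computed cases of the class; for further cases it may hold less often.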